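`CC1=CC(=O)[C@@]2(O[C@@H]2[C:2](C)=[O:6])C(=O)N1.[RuH:3]<-1<-2<-3<-4<-5<-6(<-[c]7([cH]5[c]1(C)[cH]4[c]2([cH]73)C)C)[O]CC[NH:5]6C`

Start with what stays the same on both sides: the six-membered lactam ring, the epoxide that shares one of its carbons, and the five-membered ring that joins Ru3, N5 and the oxygen of the side chain. Here is the step you will follow: `CC1=CC(=O)[C@@]2(O[C@@H]2[C:2](C)=[O:6])C(=O)N1.[RuH:3]<-1<-2<-3<-4<-5<-6(<-[c]7([cH]5[c]1(C)[cH]4[c]2([cH]73)C)C)[O]CC[NH:5]6C>>CC1=CC(=O)[C@@]2(O[C@@H]2[C@@H:2](C)[OH:6])C(=O)N1.[Ru:3]<-1<-2<-3<-4<-56([N:5](CC[O]6)C)<-[cH]6[c]5([cH]1[c]2([cH]4[c]63C)C)C`. The drawing shows a transfer of two hydrogens, one from ruthenium and one from nitrogen, to a carbonyl group. How do you read the metal side of that drawing? Arrows mark atoms through which ligands lend electrons to the metal, and neighbouring carbons with arrows are held side-on as one unit. The origin of both energies and geometries is the neural network potential OrbMol v2. What sits on the metal? The ligands on Ru3 at the start include mesitylene and an amino alkoxide. N5 also carries a methyl group, and the carbonyl group in question belongs to the acetyl group on the epoxide, with C2 bonded to O6.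

Which atoms move? In the drawing C2-H3 and O6-H5 form, and Ru3-H3 and N5-H5 break. You can now read the result off the drawing: the acetyl group has become a secondary alcohol, and C2 has a defined configuration at the end. The stereocentres of the epoxide carry through unchanged.

Now for what the drawing leaves open. Do the partners stay together? The two drawn molecules form a single complex at the start and at the end. Do both hydrogens travel in one go? A stop on the way, at an ion pair in which only the hydride has moved, is not ruled out by this method, and it would mean a second saddle point.

What shape do the three points take? Bond lengths at the start and the end are left out, as too few were checked. Your attention therefore goes to the top of the climb. Take H3 first. Ru3-H3 is 1.79 Å in the transition state, and C2-H3 stands at 1.37 Å at the transition state. Then turn to H5. N5-H5 is 1.07 Å at the saddle, and O6-H5 stands at 1.54 Å in the transition structure. Now look at how each hydrogen sits between its partners. The angle Ru3-H3-C2 measures 153° at the saddle, and the angle N5-H5-O6 measures 165° at the transition state. Two bonds stay in place throughout and complete your picture. O6-C2 is 1.28 Å at the transition state, and Ru3-N5 is 2.13 Å in the transition structure.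

What does the step cost? Let us turn to the energies. OrbMol v2 imitates ωB97M-V/def2-TZVPD, and a small network taught at that level on similar steps corrected the electronic energies. Zero-point energy is missing from the electronic energies, while a hydrogen moves in this step. Barriers count from the starting minimum, in gas-phase electronic energy. From there you face a climb of 16.9 kcal/mol to the saddle point. The barrier is counted from one conformer and arrangement of the partners, and a lower one may exist. End minus start is 0.3 kcal/mol, too little to call one the lower. The other steps of the cycle were not calculated.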